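I start with the ring of atoms in which the bonds change. I write the step down: `CO/[CH:8]=[CH:7]/[CH:3]=[O:9].CN(C)[CH:2]=[CH2:1]>>CO[C@H:8]1[CH:7]=[CH:3][O:9][C@@H:2](N(C)C)[CH2:1]1`. At the saddle point the reacting atoms form a ring of six: C8, C7, C3, O9, C2 and C1. The calculation has this saddle point endo, with the dimethylamino group as the reference group.

Now the structures. C8 carries the methoxy group and is double-bonded to C7. C7 is joined to C3 by a single bond. C3 is double-bonded to O9. C2 carries the dimethylamino group and is double-bonded to C1, the methylene end. Two bonds form: C8-C1 and O9-C2. C8-C7 drops to a single bond. C3-O9 drops to a single bond. C1-C2 drops to a single bond. C7-C3 rises to a double bond. As drawn, from left to right, this step is a hetero-Diels-Alder reaction of a heterodiene with an alkene.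

All of that stands in the drawing. The energies need a level. I have one set of geometries. The saddle point and the minima on both sides were optimised at B3LYP-D3(BJ)/def2-SVP. Every other level is a single point on those geometries. What does each change of level do to this barrier? In which direction, and by how much? And what becomes of the reaction energy? The level is B3LYP-D3(BJ)/def2-SVP in the gas phase, the energies are given in electronic energy and a barrier is counted from the separated molecules, unless something else is named.

I read the shifts before the barriers, one level at a time. I begin with B3LYP/6-31G(d). With B3LYP-D3(BJ)/def2-SVP as the reference, B3LYP/6-31G(d)//B3LYP-D3(BJ)/def2-SVP gives a barrier, counted from the separated molecules, that is 9.0 kcal/mol higher, in electronic energy in the gas phase. Next comes the dispersion term in the geometry's own level. At B3LYP-D3(BJ)/def2-SVP, in electronic energy, the D3(BJ) dispersion term lowers the barrier, counted from the separated molecules, by 9.1 kcal/mol. Now I turn to M06-2X/6-31G(d). With B3LYP-D3(BJ)/def2-SVP as the reference, M06-2X/6-31G(d)//B3LYP-D3(BJ)/def2-SVP moves the barrier, counted from the separated molecules, by no more than 0.6 kcal/mol, in electronic energy in the gas phase: the two values count as about the same. Then I take PBE0-D3(BJ)/def2-SVP. With B3LYP-D3(BJ)/def2-SVP as the reference, PBE0-D3(BJ)/def2-SVP//B3LYP-D3(BJ)/def2-SVP gives a barrier, counted from the separated molecules, that is 2.4 kcal/mol lower, in electronic energy in the gas phase. The final level is ωB97X-D/6-311+G(d,p). With B3LYP-D3(BJ)/def2-SVP as the reference, ωB97X-D/6-311+G(d,p)//B3LYP-D3(BJ)/def2-SVP gives a barrier, counted from the separated molecules, that is 3.8 kcal/mol higher, in electronic energy in the gas phase.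

That settles the shifts. Now the barriers themselves, in the same order of levels. Keeping the structures of the saddle point and of the minima on both sides as B3LYP-D3(BJ)/def2-SVP gave them, the barrier in electronic energy above the separated molecules in the gas phase is 11.7 kcal/mol at B3LYP-D3(BJ)/def2-SVP, 20.7 kcal/mol at B3LYP/6-31G(d), 20.8 kcal/mol at B3LYP/def2-SVP, 12.3 kcal/mol at M06-2X/6-31G(d), 9.3 kcal/mol at PBE0-D3(BJ)/def2-SVP and 15.5 kcal/mol at ωB97X-D/6-311+G(d,p).

Now the product side, level by level. I start with a reaction energy of -19.9 kcal/mol between the separate, relaxed molecules of the two sides, in electronic energy at B3LYP-D3(BJ)/def2-SVP in the gas phase. Next I note a reaction energy of -14.2 kcal/mol between the separate, relaxed molecules of the two sides, in electronic energy at B3LYP/6-31G(d)//B3LYP-D3(BJ)/def2-SVP in the gas phase. Then I write down a reaction energy of -13.3 kcal/mol between the separate, relaxed molecules of the two sides, in electronic energy at B3LYP/def2-SVP//B3LYP-D3(BJ)/def2-SVP in the gas phase. Beside it I set a reaction energy of -28.4 kcal/mol between the separate, relaxed molecules of the two sides, in electronic energy at M06-2X/6-31G(d)//B3LYP-D3(BJ)/def2-SVP in the gas phase. Then I have a reaction energy of -27.8 kcal/mol between the separate, relaxed molecules of the two sides, in electronic energy at PBE0-D3(BJ)/def2-SVP//B3LYP-D3(BJ)/def2-SVP in the gas phase. I close on a reaction energy of -20.7 kcal/mol between the separate, relaxed molecules of the two sides, in electronic energy at ωB97X-D/6-311+G(d,p)//B3LYP-D3(BJ)/def2-SVP in the gas phase.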